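The reaction as drawn is `N[C:8](O)=[O:9].C[CH2:2][CH:4](C)[NH2:7]>>[H]/[N:7]=[CH:4]/C.C[CH2:2][C:8](N)(O)[OH:9]`. In one molecule C8 carries an amino group and a hydroxyl group, and a double bond joins it to O9. In the other molecule C4 carries a methyl group and the amino nitrogen N7, H7 is bonded to N7, and the neighbour of C4 is C2, a methylene carbon with a methyl group of its own.

Which bonds have to change? Comparing the two sides, C8-C2 forms and O9-H7 forms, while C2-C4 breaks and H7-N7 breaks. C4-N7 rises to a double bond, and C8-O9 drops to a single bond. On the right of the arrow, C2 and its methyl group are bonded to C8, the former H7 is bonded to O9, and C4 keeps its methyl group and N7. The methylene carbon and the hydrogen both change partner, and the reacting atoms form a ring of six atoms at the transition state.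

What stands at the middle of the stretch in which these bonds change? Barriers are counted from the complex of the two partners; unless something else is named they are given in electronic energy, in the gas phase, at B3LYP-D3(BJ)/def2-SVP. Here by bond order is meant the Wiberg bond order in the IAO basis. Look at C8-C2 and O9-H7, which form, and at C2-C4 and H7-N7, which break. In the calculation, at 50% of the stretch of the path in which the bonds change the electronic energy at B3LYP-D3(BJ)/def2-SVP in the gas phase is 84.5 kcal/mol above the complex of the two partners, with C8-C2 at 2.27 Å (bond order 0.28), O9-H7 at 1.50 Å (0.17), C2-C4 at 2.47 Å (0.38), H7-N7 at 1.06 Å (0.72).

Where is the transition state, and how high does it stand? The transition state lies at 58% of the stretch of the path in which the bonds change, and judged by how far the bond changes have come, the transition state is central. The structure there carries a barrier of 87.2 kcal/mol in electronic energy above the complex of the two partners at B3LYP-D3(BJ)/def2-SVP in the gas phase. Beside it stands a barrier of 94.0 kcal/mol in electronic energy above the complex of the two partners at ωB97M-V/def2-TZVP//B3LYP-D3(BJ)/def2-SVP in the gas phase.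

Is there a stop on the way from one side to the other? The path has a single stage.

Do the bonds change together or one after the other? Along the path C2-C4 changes before H7-N7, and along the path O9-H7 lags behind C2-C4. How do they stand at the transition state? C2-C4 is further along than C8-C2 at the transition state, and at the transition state, C2-C4 is further along than H7-N7. And the two bonds at H7, the one that breaks and the one that forms? At the transition state, H7-N7 and O9-H7 are about equally far along.

What is left to look at lies on the other side of the transition state. Take the same bonds again: C2-C4 and H7-N7 on the breaking side, C8-C2 and O9-H7 on the forming side. At 98% of the stretch of the path in which the bonds change the electronic energy at B3LYP-D3(BJ)/def2-SVP in the gas phase is 52.9 kcal/mol above the complex of the two partners, with C8-C2 at 1.67 Å (bond order 0.91), O9-H7 at 0.99 Å (0.70), C2-C4 at 2.77 Å (0.01), H7-N7 at 1.58 Å (0.18). At 98% of that stretch the path is not yet at its end: the energy there lies 26.6 kcal/mol above the minimum at the product end of the path. The calculation gives a reaction energy of 26.3 kcal/mol in electronic energy between the minima at the two ends of the path at B3LYP-D3(BJ)/def2-SVP in the gas phase.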